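The question: how high is the barrier of the step below, how long are its two breaking bonds at the transition state, and where does that transition state stand between the two sides?

The forecaster could see the structures and the bonds that change, and it could see no number of the calculation. The step as drawn is `COC(=O)[C:5]1=[C:9](OC(C)=O)[CH2:8][C:7](=O)[O:2][CH2:3]1>>COC(=O)[C:5]([C:9](OC(C)=O)=[CH2:8])=[CH2:3].O=[C:7]=[O:2]`. As drawn, from left to right, this step is a retro-hetero-Diels-Alder loss of carbon dioxide from a 3,6-dihydro-2-pyranone to a diene.

The reactant is a six-membered ring. C5 carries the methyl ester group, C9 carries the acetoxy group, and a double bond joins C5 and C9. C7 is the ring carbonyl carbon, bonded to C8 and to the ring oxygen O2. O2 is bonded to C3, a methylene carbon on C5. From left to right, C8-C7 and C3-O2 break. C8-C9, C5-C3 and O2-C7 each rise to a double bond, and C9-C5 drops to a single bond.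

The forecaster reasoned that a strong carbon-oxygen single bond and a carbon-carbon single bond would both have to stretch before the new double bonds and the linear carbon dioxide paid anything back. It judged that the groups on the ring would give little help with this. The forecaster expected the acetoxy oxygen on C9 to help with positive character from C3 as C3-O2 lengthened. It expected the methyl ester on C5 to offset this somewhat and to keep the two cleavages from being strongly staggered. The forecaster expected both bonds to be substantially stretched at the transition state. It expected C8-C7 to be the longer of the two in absolute terms because it would start longer. It expected C3-O2 to be the more advanced relative to its length in the reactant. The forecaster judged that the transition state would be central and would sit roughly midway between reactant and products.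

Now the energies. Energies are given in electronic energy at ωB97M-V/def2-TZVP//B3LYP-D3(BJ)/def2-SVP in the gas phase, unless something else is named, and a barrier is counted from the reactant at its lowest located minimum. Between the two sides of the step the calculation has a 4.8 kcal/mol reaction energy in electronic energy between the separate, relaxed molecules of the two sides at ωB97M-V/def2-TZVP//B3LYP-D3(BJ)/def2-SVP in the gas phase. What does the climb come to? With the saddle point and the minima on both sides kept as optimised at B3LYP-D3(BJ)/def2-SVP, the barrier in electronic energy above the reactant at its lowest located minimum in the gas phase comes to 39.4 kcal/mol at B3LYP-D3(BJ)/def2-SVP, 39.9 kcal/mol at B3LYP/6-31G(d), 43.4 kcal/mol at ωB97X-D/6-311+G(d,p), 47.1 kcal/mol at ωB97X-D/def2-SVP and 44.3 kcal/mol at ωB97M-V/def2-TZVP. The blind forecast of 38.0 kcal/mol for the barrier in electronic energy above the reactant at its lowest located minimum at ωB97M-V/def2-TZVP//B3LYP-D3(BJ)/def2-SVP in the gas phase came out 6.3 kcal/mol too low.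

Next comes the geometry. The optimised path has C8-C7 measuring 1.52 Å at the reactant end of the path, then C8-C7 measuring 1.84 Å at the transition state. The forecast of 2.25 Å for C8-C7 came out 0.41 Å too long. On the carbon-oxygen side the path has C3-O2 measuring 1.43 Å at the reactant end of the path, then C3-O2 measuring 2.13 Å at the transition state. The forecast of 2.15 Å for C3-O2 came out 0.02 Å too long, which counts as a hit.

How far has each bond come? By bond order is meant the Wiberg bond order in the IAO basis, by charge the IAO charge, at B3LYP-D3(BJ)/def2-SVP. For the new double bonds the calculation has a bond order of 1.32 for C8-C9 at the transition state, a bond order of 1.47 for C5-C3 and a bond order of 1.53 for O2-C7. The ring bond between C9 and C5 shows a bond order of 1.26 for C9-C5. The bond order of C3-O2 at the transition state, 0.29, is smaller than that of C8-C7, 0.55. The path has a single stage. C8-C7 stands at 43% of its change in bond order at the transition state, and C3-O2 stands at 69% of its change in bond order. On average the two breaking bonds stand at 56% of their change in bond order. The blind forecast that the transition state would be central holds: the transition state is central.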